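`O=Cc1cnc[c:6]([N:4]=[N+:2]=[N-:9])[n:1]1`

As drawn, the reacting atoms lie at one edge of a six-membered ring that holds two nitrogens. C6 bears the azide chain N4, N2, N9, and the ring nitrogen N1 stands next to C6. The other neighbour of N1 is the ring carbon that carries the formyl group. The step reads `O=Cc1cnc[c:6]([N:4]=[N+:2]=[N-:9])[n:1]1>>O=Cc1cnc[c:6]2[n:4][n:2][n:9][n:1]12`. The step drawn here, read from left to right, is an azide-tetrazole ring closure. The new bond is N1-N9, which joins the far end of the azide chain to the ring nitrogen. The product carries a five-membered ring of four nitrogens and one carbon, fused to the six-membered ring. What the drawing leaves open is how high the climb to that ring lies and where the energy ends.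

The forecaster reasoned that the second ring nitrogen and the formyl group would drain density from N1. That drain should make N1 a poorer nucleophile and so raise the barrier somewhat. The forecaster reasoned that the new ring should bring a stabilisation of its own and keep the closed form competitive with the open azide. It reasoned that the formyl group and the extra ring nitrogen should erode that advantage, and that no solvent would be there to favour the more polar closed form. The balance was expected to tip slightly uphill.

Here the level is ωB97M-V/def2-TZVP//B3LYP-D3(BJ)/def2-SVP in the gas phase, energies are told in electronic energy and a barrier is measured from the reactant at its lowest located minimum, save where something else is named. The calculation gives the closure a barrier of 22.3 kcal/mol at ωB97M-V/def2-TZVP//B3LYP-D3(BJ)/def2-SVP in the gas phase, in electronic energy, above the reactant at its lowest located minimum. On the climb itself, the blind forecast of 25.0 kcal/mol for the barrier in electronic energy above the reactant at its lowest located minimum at ωB97M-V/def2-TZVP//B3LYP-D3(BJ)/def2-SVP in the gas phase was 2.7 kcal/mol too high.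

The structures stay fixed while the method changes. Level after level on the same structures (the saddle point and the minima on both sides, from B3LYP-D3(BJ)/def2-SVP), the barrier in electronic energy above the reactant at its lowest located minimum in the gas phase reads 22.9 kcal/mol at B3LYP-D3(BJ)/def2-SVP, 24.7 kcal/mol at M06-2X/6-311+G(d,p), 23.0 kcal/mol at M06-2X/6-31G(d), 25.6 kcal/mol at M06-2X/def2-TZVP and 22.3 kcal/mol at ωB97M-V/def2-TZVP. Taking the geometry's own level as the reference, from B3LYP-D3(BJ)/def2-SVP to M06-2X/6-31G(d)//B3LYP-D3(BJ)/def2-SVP the barrier, counted from the reactant at its lowest located minimum, moves by 0.1 kcal/mol: the two values count as about the same; both barriers are in electronic energy in the gas phase. Next in the series, from B3LYP-D3(BJ)/def2-SVP to M06-2X/6-311+G(d,p)//B3LYP-D3(BJ)/def2-SVP the barrier, counted from the reactant at its lowest located minimum, rises by 1.8 kcal/mol; both barriers are in electronic energy in the gas phase. Finally, from B3LYP-D3(BJ)/def2-SVP to M06-2X/def2-TZVP//B3LYP-D3(BJ)/def2-SVP the barrier, counted from the reactant at its lowest located minimum, rises by 2.7 kcal/mol; both barriers are in electronic energy in the gas phase.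

What remains is where the step leads, from the open azide to the fused product. The step carries a 5.1 kcal/mol reaction energy at B3LYP-D3(BJ)/def2-SVP in the gas phase, in electronic energy, between the minima at the two ends of the path. The closure shows a -0.1 kcal/mol reaction energy at ωB97M-V/def2-TZVP//B3LYP-D3(BJ)/def2-SVP in the gas phase, in electronic energy, between the minima at the two ends of the path. The step also has a -0.1 kcal/mol reaction energy at ωB97M-V/def2-TZVP//B3LYP-D3(BJ)/def2-SVP in the gas phase, in electronic energy, between the reactant and the product, each at its lowest located minimum. The blind forecast of 1.0 kcal/mol for the reaction energy in electronic energy between the reactant and the product, each at its lowest located minimum at ωB97M-V/def2-TZVP//B3LYP-D3(BJ)/def2-SVP in the gas phase was 1.1 kcal/mol too high, which counts as a hit.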